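Student: Which bonds have to be made and broken in `CC(=O)[N-:1][N+:6](C)=[CH2:3].C1CC1[C:7]#[CH:4]>>CC(=O)[N:1]1[N:6](C)[CH2:3][CH:4]=[C:7]1C1CC1`, and what does the calculation say about this step?

Tutor: The bonds to be made are C3-C4 and N1-C7. The step drawn here, read from left to right, is a 1,3-dipolar cycloaddition of an azomethine imine to an alkyne. The first molecule, `[CH2:3]=[N+:6](C)[N-:1]C(C)=O`, is a chain of N1, N6 and C3: N1 carries the negative charge and an acetyl group, N6 carries the positive charge and a methyl group, and C3 is a methylene end joined to N6 by a double bond. The second molecule, `[CH:4]#[C:7]C1CC1`, is a terminal alkyne: C4 bears one hydrogen, C7 bears a cyclopropyl group, and a triple bond joins the two. C3-C4 forms between the methylene end and the hydrogen-bearing alkyne carbon. N1-C7 forms between the negatively charged nitrogen and the alkyne carbon with the cyclopropyl group. Nothing has to break outright: C3-N6 drops to a single bond, and C4-C7 goes from triple to double. The product, `CC(=O)[N:1]1[C:7](C2CC2)=[CH:4][CH2:3][N:6]1C`, is a five-membered ring of N1, N6, C3, C4 and C7, and both of its nitrogens are neutral.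

Both levels are run on one set of geometries, from B3LYP-D3(BJ)/def2-SVP; all energies are electronic energies in the gas phase; reaction energies are differences between the separate, relaxed molecules of the two sides. For this step the calculation gives a reaction energy of -63.9 kcal/mol at B3LYP-D3(BJ)/def2-SVP and of -62.7 kcal/mol at ωB97M-V/def2-TZVP; that is a shift of +1.2 kcal/mol. In this class, with 137 steps counted, the median shift is +1.7 kcal/mol and eight of ten fall between +0.7 kcal/mol and +2.8 kcal/mol; this step is among those counted and lies inside that span. On a further step of the class, add 1.7 kcal/mol to the value at B3LYP-D3(BJ)/def2-SVP, and the result estimates its reaction energy at ωB97M-V/def2-TZVP, with a margin of 1.1 kcal/mol, as far as that span reaches from the median; the margin tells how well the one level can stand in for the other in this class, not how accurate either is. Applied to this step, the rule turns -63.9 kcal/mol into -62.2 kcal/mol (plus 1.7 kcal/mol), against -62.7 kcal/mol at ωB97M-V/def2-TZVP, a gap of 0.5 kcal/mol, inside the margin.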